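What does "the barrier" mean for the step `C(C)OC(=O)c1[nH]c2cc(ccc2c1[CH:1]=[O:3])Cl.[OH:9][C:8]([C@@H]1CCC[N:10]1[C:11]1CCOC[CH:6]=1)=O>>CCOC(=O)c1c(c2ccc(Cl)cc2[nH]1)[C@@H:1]([C@H:6]1/[C:11](CCOC1)=[N+:10]1/[C@H]([C:8](=O)[O-:9])CCC1)[OH:3]`, and which numbers belong to it?

Two bonds form, C1-C6 and O3-H9, and one breaks, H9-O9. What happens here is an addition of a proline enamine to an aldehyde. In the reactants C1 is the aldehyde carbon, doubly bonded to O3; C6 and C11 share the enamine double bond; and H9 is bonded to O9 of the carboxylic acid group. In the product C1-O3 drops to a single bond, C11-C6 turns into a single bond and N10-C11 rises to a double bond. The product carries a positive formal charge on N10 and a negative one on O9.

How high is the saddle point between these two pictures? In which kind of energy is that height quoted, and from which zero?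

Throughout, barriers start from the separated molecules, as gas-phase electronic energy, if nothing else is said. The neural network potential OrbMol v2 provided coordinates and energies. For the saddle point of this step the computation shows a barrier of 4.4 kcal/mol, in electronic energy, above the separated molecules. The path started from one initial conformer.

Electronic energy is one kind of energy among several, and the next kind available here is free energy. In the treatment of low modes after Grimme, the entropy of each vibration lies between that of a harmonic oscillator and that of a free rotor, closer to the rotor the softer the vibration, while zero-point energy and enthalpy stay harmonic. On the scale of free energy (1 atm, 298 K, low modes treated after Grimme), the barrier from the separated molecules is 15.6 kcal/mol above its value in electronic energy. The same saddle point then stands at a barrier of 20.0 kcal/mol, in free energy, above the separated molecules.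

The zero remains to be examined. With two partners, the count can begin at the separated molecules or at the pair bound to each other. The electronic barrier is 15.9 kcal/mol higher from the two partners' complex than from the separate molecules. Seen from that bound pair, the electronic figure is a barrier of 20.3 kcal/mol, in electronic energy, above the partners' complex. The free-energy figure is a barrier of 20.6 kcal/mol, in free energy, above the partners' complex.

Where does the step go? It has a reaction energy of 5.5 kcal/mol, in electronic energy, from start to end of the path (from the complex, not from the separate molecules). The potential mimics ωB97M-V with def2-TZVPD. To agree with DFT on similar steps, the energy of the saddle point was lowered by three tenths of a kcal/mol.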